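`Cl[C:8]#[N+:3][O-:5].CC/[CH:9]=[N:4]/C`

The bonds to make are C8-N4 and O5-C9, and the whole change is drawn in `Cl[C:8]#[N+:3][O-:5].CC/[CH:9]=[N:4]/C>>CC[C@@H:9]1[O:5][N:3]=[C:8](Cl)[N:4]1C`. On the left, C8 carries the chlorine and a triple bond to N3, and N3 carries O5, with the formal plus charge on N3 and the formal minus charge on O5. In the imine, N4 is double-bonded to C9, N4 carries a methyl group and C9 carries an ethyl group. On the right, N4-C9 drops to a single bond, C8-N3 is drawn as a double bond, and C8, N3, O5, C9 and N4 make up one ring.

As drawn, from left to right, this step is a 1,3-dipolar cycloaddition of a nitrile oxide to an imine.

Before I plan around a barrier, I want to know which level it belongs to and how far the number differs from level to level. The saddle point and the minima on both sides were optimised at B3LYP-D3(BJ)/def2-SVP, and at the saddle point the reacting atoms form a ring of five atoms. Every other level here is a single point on those geometries. How high is the barrier at the geometry's own level? What do the single points give for this one saddle point? And what do they give for the finished ring?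

The level is B3LYP-D3(BJ)/def2-SVP in the gas phase, the energies are given in electronic energy and a barrier is counted from the separated molecules, unless something else is named. For the geometry's own level, the calculation puts the climb at a barrier that comes to 3.7 kcal/mol in electronic energy above the separated molecules at B3LYP-D3(BJ)/def2-SVP in the gas phase. One single point returns a barrier that comes to 6.8 kcal/mol in electronic energy above the separated molecules at M06-2X/6-31G(d)//B3LYP-D3(BJ)/def2-SVP in the gas phase. A second single point returns a barrier that comes to 6.7 kcal/mol in electronic energy above the separated molecules at ωB97X-D/6-311+G(d,p)//B3LYP-D3(BJ)/def2-SVP in the gas phase. The third brings a barrier that comes to 7.6 kcal/mol in electronic energy above the separated molecules at ωB97M-V/def2-TZVP//B3LYP-D3(BJ)/def2-SVP in the gas phase.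

Now the far end of the path, the ring `CC[C@@H]1ON=C(Cl)N1C` set against the two starting molecules. The geometry's own level has a reaction energy of -51.2 kcal/mol in electronic energy between the separate, relaxed molecules of the two sides at B3LYP-D3(BJ)/def2-SVP in the gas phase. The first single point has a reaction energy of -60.5 kcal/mol in electronic energy between the separate, relaxed molecules of the two sides at M06-2X/6-31G(d)//B3LYP-D3(BJ)/def2-SVP in the gas phase. Next comes a reaction energy of -55.0 kcal/mol in electronic energy between the separate, relaxed molecules of the two sides at ωB97X-D/6-311+G(d,p)//B3LYP-D3(BJ)/def2-SVP in the gas phase. The third single point closes the set with a reaction energy of -56.8 kcal/mol in electronic energy between the separate, relaxed molecules of the two sides at ωB97M-V/def2-TZVP//B3LYP-D3(BJ)/def2-SVP in the gas phase.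

Back at the saddle point, how far does each single-point barrier stand from the geometry's own number? Taking the first single point, from B3LYP-D3(BJ)/def2-SVP to M06-2X/6-31G(d)//B3LYP-D3(BJ)/def2-SVP the barrier, counted from the separated molecules, rises by 3.1 kcal/mol; both barriers are in electronic energy in the gas phase. With the second, from B3LYP-D3(BJ)/def2-SVP to ωB97X-D/6-311+G(d,p)//B3LYP-D3(BJ)/def2-SVP the barrier, counted from the separated molecules, rises by 3.0 kcal/mol; both barriers are in electronic energy in the gas phase. And with the third, from B3LYP-D3(BJ)/def2-SVP to ωB97M-V/def2-TZVP//B3LYP-D3(BJ)/def2-SVP the barrier, counted from the separated molecules, rises by 3.9 kcal/mol; both barriers are in electronic energy in the gas phase.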